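`C[C:7](=O)[O:6]/[CH:3]=[CH:8]\[CH:9]=[N:2]\C1OCCO1>>C[C:7](=O)[N:2](C1OCCO1)/[CH:9]=[CH:8]\[CH:3]=[O:6]`

`C[C:7](=O)[O:6]/[CH:3]=[CH:8]\[CH:9]=[N:2]\c1cccc(Cl)c1>>C[C:7](=O)[N:2](c1cccc(Cl)c1)/[CH:9]=[CH:8]\[CH:3]=[O:6]`

The two reactions shown share their class: either one, taken from left to right as drawn, is a 1,5-shift of an acyl group from oxygen to nitrogen.

The two structures differ at one place: the group on N2, a 1,3-dioxolan-2-yl ring in the 1,3-dioxolan-2-yl member and a 3-chlorophenyl ring in the 3-chlorophenyl member. On the left-hand side of each reaction stands an open chain in which an acetyl group, with its carbonyl carbon C7, is bound to O6. O6 is attached to C3, a double bond joins C3 to C8, C8 is bound to C9, and a double bond joins C9 to N2. On the right-hand side the acetyl group is bound to N2, and the chain ends in an aldehyde at C3. The same bonds change in both members. N2-C7 forms and O6-C7 breaks. C9-C8 rises to a double bond and C3-O6 rises to a double bond, while N2-C9 drops to a single bond and C8-C3 drops to a single bond. The changed group sits directly on N2 on both sides, an atom whose bonds change. On the left N2 bears this group and C9; on the right it bears this group, C7 and C9. In the 1,3-dioxolan-2-yl member the ring carbon bound to N2 lies between the two ring oxygens. In the 3-chlorophenyl member the chlorine stands meta to the ring carbon bound to N2.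

Which member has the lower, that is the more negative, reaction energy is said only for differences above 1.0 kcal/mol; right-hand side less left-hand side, taken between the reactant and the product, each at its lowest located minimum: that is either member's reaction energy; reactants and products keep their gas-phase structures, and the solvent model is applied to these in a single-point calculation; the level B3LYP-D3(BJ)/def2-SVP and electronic energy are common to the four reaction energies. The 1,3-dioxolan-2-yl member's reaction energy in the gas phase amounts to -5.3 kcal/mol, the 3-chlorophenyl member's to -1.5 kcal/mol: a difference of 3.8 kcal/mol, and the 1,3-dioxolan-2-yl member lies lower. For the reaction energy in a conductor-like polarizable continuum model of acetonitrile the calculation returns -5.9 kcal/mol for the 1,3-dioxolan-2-yl member and -5.6 kcal/mol for the 3-chlorophenyl member; the two differ by 0.3 kcal/mol: too close to call. The difference, the 3-chlorophenyl member's reaction energy less the 1,3-dioxolan-2-yl member's, is what a formal exchange would cost or give: the 3-chlorophenyl member's reaction forwards together with the 1,3-dioxolan-2-yl member's backwards. On going from the gas phase to the conductor-like model of acetonitrile the reaction energy of the 1,3-dioxolan-2-yl member shifts by -0.6 kcal/mol, the one of the 3-chlorophenyl member by -4.1 kcal/mol; the difference reads +3.8 kcal/mol in the gas phase and +0.3 kcal/mol in the conductor-like model of acetonitrile and so changes by 3.5 kcal/mol. From 147 reactions of this class 168 pairs were formed and counted: a pair's difference changes by a median of 1.1 kcal/mol, against 2.0 kcal/mol for a reaction energy alone, both as sizes; in eight pairs out of ten the change is 2.2 kcal/mol or less; ranking is possible in the gas phase for 107 pairs: in the conductor-like model of acetonitrile the ranking comes out the same in 82, opposite in 2, too close to call in 23; that count includes this pair. For one more pair from the class, the difference in the gas phase serves as the estimate in the conductor-like model of acetonitrile, to within 2.2 kcal/mol eight times out of ten; of the 107 ranked pairs the ranking survives in 82; single reaction energies are shifted more, but less than twice as much: 2.0 kcal/mol against 1.1 kcal/mol in the median; agreement between the two settings is counted; the accuracy of the continuum model is a separate matter. This pair's own difference changes by 3.5 kcal/mol between the two settings, outside the rule's 2.2 kcal/mol; the 1,3-dioxolan-2-yl member lies lower in the gas phase, while in the conductor-like model of acetonitrile no lower member can be named.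

How often such an estimate holds was counted on some computed cases of the class; for further cases it may hold less often.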